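The forecaster reasoned from the step `CC(C)(C)[c:10]1[n:11][n:6][cH:3][n:8][n:9]1.C[C:7]#[CH:4]>>CC(C)(C)[C@@:10]12[N:11]=[N:6][C@@H:3]([N:8]=[N:9]1)[CH:4]=[C:7]2C` that the ring would serve as the four-atom component and that the alkyne would supply the two-atom component. As drawn, from left to right, this step is a Diels-Alder reaction of an azine with an alkyne. Partner A is `CC(C)(C)[c:10]1[n:11][n:6][cH:3][n:8][n:9]1`, which bears C3, N6, N8, N9, C10 and N11, and partner B is `[CH:4]#[C:7]C`, which bears C4 and C7. Partner A is a six-membered ring of four nitrogens and two carbons. In that ring C3 carries a hydrogen and C10 carries a tert-butyl group, and the two carbons stand opposite each other. Partner B has a methyl group on C7 and a hydrogen on C4. The new bonds C10-C7 and C3-C4 bridge the ring and give a bicyclic product, in which C7 and C4 are joined by a double bond.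

The forecaster reasoned that four ring nitrogens would leave partner A electron-poor and that partner B would act as the electron-rich partner. It expected the methyl group on C7 to make C4 the more nucleophilic alkyne carbon. The forecaster judged that C3 would be both more electrophilic and more accessible than C10. It concluded that C3-C4 should run ahead and that C10-C7 should lag. The forecaster expected the methyl and tert-butyl groups to stand side by side in this regiochemistry, and it reasoned that the C10-C7 distance would be pushed out. C3-C4 should sit in the ordinary range for a forming bond in a cycloaddition, the forecaster thought. To the forecaster an unactivated alkyne was a sluggish partner for this ring. The forecaster argued that the alkyl group on the ring would add no electron withdrawal. It expected the neighbouring groups to cost some extra energy, and that cost should enter the barrier. The forecaster pictured one bond advanced and the other still long, and it expected a central transition state.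

The calculation can now be taken item by item, beginning with the two distances. The optimised saddle point has a C10-C7 distance of 2.53 Å at the transition state. The forecast of 2.45 Å for C10-C7 proved 0.08 Å too short, which counts as a hit. The second forming bond shows a C3-C4 distance of 1.98 Å. On this length, the forecast of 2.15 Å for C3-C4 proved 0.17 Å too long. The path ends with a C10-C7 distance of 1.51 Å at the product end of the path and a C3-C4 distance of 1.48 Å.

Energy is the next question. For the energies, unless something else is named, barriers are counted from the complex of the two partners and given in electronic energy, in the gas phase, at ωB97M-V/def2-TZVP//B3LYP-D3(BJ)/def2-SVP. A first view divides the climb between the two partners and their contact. The 20.1 kcal/mol of electronic energy to distort partner A, the 14.3 kcal/mol of electronic energy to distort partner B and the electronic interaction energy of -15.2 kcal/mol between them add up to the barrier of 19.2 kcal/mol in electronic energy above the separated molecules at B3LYP-D3(BJ)/def2-SVP in the gas phase. The electronic distortion energy of partner B at B3LYP-D3(BJ)/def2-SVP in the gas phase, 14.3 kcal/mol, is smaller than that of partner A, 20.1 kcal/mol. Across the whole step the calculation yields a reaction energy of -29.7 kcal/mol between the minima at the two ends of the path, in electronic energy at ωB97M-V/def2-TZVP//B3LYP-D3(BJ)/def2-SVP in the gas phase. The saddle point presents a barrier that comes to 30.0 kcal/mol above the complex of the two partners, in electronic energy at ωB97M-V/def2-TZVP//B3LYP-D3(BJ)/def2-SVP in the gas phase. The blind forecast of 24.0 kcal/mol for the barrier in electronic energy above the complex of the two partners at ωB97M-V/def2-TZVP//B3LYP-D3(BJ)/def2-SVP in the gas phase proved 6.0 kcal/mol too low.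

What remains is the look of the saddle point. For the bonds, the charges are IAO charges and the bond orders are of Wiberg's kind, in the IAO basis, at B3LYP-D3(BJ)/def2-SVP. The two forming bonds stand at a C10-C7 bond order of 0.23 at the transition state and a C3-C4 bond order of 0.42. In the drawn product N9-N8 and N11-N6 are double bonds. The saddle point has an N9-N8 bond order of 1.58 at the transition state and an N11-N6 bond order of 1.59. The saddle point also has a C10-N9 bond order of 1.28 and an N8-C3 bond order of 1.22. The alkyne carbons are joined with a C7-C4 bond order of 2.45. C10-C7 has covered 23% of the way to its product bond order, and C3-C4 has covered 40% of the way to its product bond order. The pair of forming bonds has a synchronicity of 0.72 at the transition state. The two forming bonds have made 31% of their change in bond order on average at the transition state. As to the position on the path, the blind forecast that the transition state would be central does not hold: this is an early transition state.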